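Notes on this one, for later. The forecaster could see the drawn structures, the list of bonds that change, the level, the medium and the question asked. It could see no number from the calculation: no energy, no length, no bond order. The step as drawn:

`Fc1ccccc1[C:9]1=[C:10](Cl)[C:8](=[O:7])[C:3](=[O:4])[O:6]1>>[O+:4]#[C-:3].Fc1ccccc1[C:9](=[O:6])[C:10](Cl)=[C:8]=[O:7]`

As drawn, from left to right, this step is a loss of carbon monoxide from a furan-2,3-dione to an alpha-oxoketene.

Read the left side first. The reactant has a five-membered ring. It runs O6, C3, C8, C10, C9 and back to O6. C3 carries O4 as a carbonyl and C8 carries O7 as a carbonyl. C10 carries the chlorine, and C9 carries the aryl ring with its fluorine. C9 and C10 share the double bond of the ring.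

Now the right side. O6-C3 breaks and C3-C8 breaks, so C3 leaves the ring and goes off with O4 as carbon monoxide. What stays behind is an open chain. O6-C9 rises to a double bond, C8-C10 rises to a double bond, and C10-C9 drops to a single bond. C8 and O7 are now the ketene end of the chain, C9 and O6 are the ketone, and C10 with its chlorine stands between them. So the questions are these: how high is the climb, how far has each of the two bonds to C3 stretched at the top, and what does the top look like?

From the structures one would expect both bonds to C3 to go in one uneven motion. The forecaster reasoned that lone pairs on O6 would push through C9 and C10 toward C8 and O7. O6 should then begin to turn into a carbonyl oxygen on C9. C3 should start to look like an acylium unit, with O4 taking on triple-bond character. The aryl group on C9 should help the developing carbonyl at that carbon, and the chlorine on C10 should tolerate the shift of charge. The forecaster argued that cutting C3-C8 ahead of O6-C3 would leave an acyl anion on C3 with nothing to stabilise it. It expected O6-C3 to be clearly the longer of the two at the top, and it expected C3-C8 to be stretched but still partly bonded. The forecaster thought that such an electron-poor ring should part with carbon monoxide readily, and it guessed its barrier figure from that. The forecaster concluded that both bonds would be substantially broken at the top but not completely, and it judged the transition state to be central.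

On to the calculation. The level is ωB97M-V/def2-TZVP//B3LYP-D3(BJ)/def2-SVP in the gas phase and the energies are given in electronic energy, unless something else is named; a barrier is counted from the reactant at its lowest located minimum. The step as a whole comes out with a reaction energy in electronic energy between the separate, relaxed molecules of the two sides at ωB97M-V/def2-TZVP//B3LYP-D3(BJ)/def2-SVP in the gas phase that comes to 18.5 kcal/mol.

Two continuum models come in next. Going from the gas phase to the SMD (solvation model based on density) continuum model of toluene at B3LYP-D3(BJ)/def2-SVP, in electronic energy, raises the barrier, counted from the reactant at its lowest located minimum, by 2.8 kcal/mol. Going from the gas phase to the SMD (solvation model based on density) continuum model of acetonitrile at B3LYP-D3(BJ)/def2-SVP, in electronic energy, raises the barrier, counted from the reactant at its lowest located minimum, by 4.2 kcal/mol.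

Then the climb itself, level by level. Keeping the structures of the saddle point and of the minima on both sides as B3LYP-D3(BJ)/def2-SVP gave them, the barrier in electronic energy above the reactant at its lowest located minimum in the gas phase is 32.6 kcal/mol at B3LYP-D3(BJ)/def2-SVP, 31.4 kcal/mol at M06-2X/6-311+G(d,p), 32.6 kcal/mol at ωB97X-D/6-311+G(d,p), 37.0 kcal/mol at ωB97X-D/def2-SVP and 31.2 kcal/mol at ωB97M-V/def2-TZVP. The blind forecast of 30.0 kcal/mol for the barrier in electronic energy above the reactant at its lowest located minimum at ωB97M-V/def2-TZVP//B3LYP-D3(BJ)/def2-SVP in the gas phase was 1.2 kcal/mol too low, which counts as a hit.

Next, the two ring bonds to C3, one at a time. The reactant has O6-C3 measuring 1.39 Å at the reactant end of the path, and the calculation shows O6-C3 measuring 2.15 Å at the transition state. The forecast of 2.05 Å for O6-C3 was 0.10 Å too short, which counts as a hit.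

On the other side of C3 the optimised structures have C3-C8 measuring 1.55 Å at the reactant end of the path and C3-C8 measuring 2.12 Å at the transition state. The forecast of 1.85 Å for C3-C8 was 0.27 Å too short.

How far have the bonds come at the top? Bond orders are Wiberg bond orders in the IAO basis and charges are IAO charges, at B3LYP-D3(BJ)/def2-SVP. The bond order of O6-C3 at the transition state, 0.20, is smaller than that of C3-C8, 0.32. Along the open chain there is an O6-C9 bond order of 1.62 at the transition state, a C8-C10 bond order of 1.42 and a C10-C9 bond order of 1.16. The two carbonyl units carry a C3-O4 bond order of 2.42 and a C8-O7 bond order of 1.98. Along the path the bonds change in one stage, and along the path C3-C8 lags behind O6-C3. O6-C3 has made 81% of its change in bond order at the transition state, and C3-C8 has made 64% of its change in bond order. The two breaking bonds have made 72% of their change in bond order on average. The blind forecast that the transition state would be central does not hold: this is a late transition state.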